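`Br[C:7]#[N+:9][O-:6].O=C1CCC[CH:1]=[C:5]1Cl`

Notes to self on the bromonitrile oxide plus chloroenone step. Bonds to make are C7-C1 and O6-C5, both new bonds. Nothing is drawn as breaking outright. The C7-N9 triple bond drops to a double bond, and the C1-C5 double bond drops to a single bond.

The players are `Br[C:7]#[N+:9][O-:6]` and `O=C1CCC[CH:1]=[C:5]1Cl`, giving `O=C1CCC[C@H:1]2[C:7](Br)=[N:9][O:6][C@@:5]12Cl`. In the three-atom partner, C7 carries the bromine, N9 holds the formal positive charge and O6 the formal negative charge. In the enone, C5 carries the chlorine and sits next to the carbonyl carbon, while C1 carries a hydrogen. C7 ends up on C1 and O6 on C5, so a new five-membered ring is fused onto the six-membered carbocycle across C1 and C5. At the saddle point the reacting atoms form a ring of five atoms: C7, N9, O6, C5, C1.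

Geometries for the saddle point and for the minima on both sides were optimised at B3LYP-D3(BJ)/def2-SVP in the gas phase; every other level is a single point on those geometries.

Questions to keep open while reading on. How high is the barrier at the geometry's own level? What does a change of level do to that number, and by how much? What do the reaction energies look like?

Convention for everything below: energies are given in electronic energy at B3LYP-D3(BJ)/def2-SVP in the gas phase, unless something else is named, and a barrier is counted from the separated molecules.

Shifts come ahead of absolute values, going through the levels by name. For the same basis set with the plain version of this level, going from B3LYP-D3(BJ)/def2-SVP to B3LYP/def2-SVP//B3LYP-D3(BJ)/def2-SVP, in electronic energy in the gas phase, raises the barrier, counted from the separated molecules, by 8.5 kcal/mol. With the other basis set, going from B3LYP-D3(BJ)/def2-SVP to B3LYP-D3(BJ)/def2-TZVP//B3LYP-D3(BJ)/def2-SVP, in electronic energy in the gas phase, raises the barrier, counted from the separated molecules, by 2.5 kcal/mol. Next in my list, going from B3LYP-D3(BJ)/def2-SVP to M06-2X/6-31G(d)//B3LYP-D3(BJ)/def2-SVP, in electronic energy in the gas phase, raises the barrier, counted from the separated molecules, by 4.6 kcal/mol. Then, going from B3LYP-D3(BJ)/def2-SVP to PBE0-D3(BJ)/def2-TZVP//B3LYP-D3(BJ)/def2-SVP, in electronic energy in the gas phase, raises the barrier, counted from the separated molecules, by 2.8 kcal/mol. Finally, going from B3LYP-D3(BJ)/def2-SVP to ωB97X-D/def2-SVP//B3LYP-D3(BJ)/def2-SVP, in electronic energy in the gas phase, raises the barrier, counted from the separated molecules, by 5.5 kcal/mol.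

Now the barriers themselves, same order of levels: with the saddle point and the minima on both sides kept as optimised at B3LYP-D3(BJ)/def2-SVP, the barrier in electronic energy above the separated molecules in the gas phase comes to 6.1 kcal/mol at B3LYP-D3(BJ)/def2-SVP, 14.7 kcal/mol at B3LYP/def2-SVP, 8.6 kcal/mol at B3LYP-D3(BJ)/def2-TZVP, 10.7 kcal/mol at M06-2X/6-31G(d), 9.0 kcal/mol at PBE0-D3(BJ)/def2-TZVP and 11.7 kcal/mol at ωB97X-D/def2-SVP.

Reaction energies get their own paragraph. The starting point of the list is a -45.4 kcal/mol reaction energy in electronic energy between the separate, relaxed molecules of the two sides at B3LYP-D3(BJ)/def2-SVP in the gas phase. Next to it I note a -36.7 kcal/mol reaction energy in electronic energy between the separate, relaxed molecules of the two sides at B3LYP/def2-SVP//B3LYP-D3(BJ)/def2-SVP in the gas phase. The third entry is a -41.6 kcal/mol reaction energy in electronic energy between the separate, relaxed molecules of the two sides at B3LYP-D3(BJ)/def2-TZVP//B3LYP-D3(BJ)/def2-SVP in the gas phase. Then comes a -57.0 kcal/mol reaction energy in electronic energy between the separate, relaxed molecules of the two sides at M06-2X/6-31G(d)//B3LYP-D3(BJ)/def2-SVP in the gas phase. After that stands a -48.7 kcal/mol reaction energy in electronic energy between the separate, relaxed molecules of the two sides at PBE0-D3(BJ)/def2-TZVP//B3LYP-D3(BJ)/def2-SVP in the gas phase. The list closes with a -50.9 kcal/mol reaction energy in electronic energy between the separate, relaxed molecules of the two sides at ωB97X-D/def2-SVP//B3LYP-D3(BJ)/def2-SVP in the gas phase.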